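`O=[N+]([O-])c1ccc[c:6]([S@+:5]([CH2-:1])[CH2:7][CH3:2])c1`

Start with the sulfur. S5 carries three groups: the aryl ring through C6, with a nitro group meta to C6; a methylene carbon C1 with a formal negative charge; and an ethyl group bonded through C7, whose methyl end C2 holds H2. S5 itself has a formal positive charge. The step as drawn is `O=[N+]([O-])c1ccc[c:6]([S@+:5]([CH2-:1])[CH2:7][CH3:2])c1>>O=[N+]([O-])c1ccc[c:6]([S:5][CH3:1])c1.[CH2:7]=[CH2:2]`.

As drawn, from left to right, this step is an alpha',beta elimination of a free sulfonium ylide over five centres, the ylide carbon taking the beta hydrogen, giving an alkene and a sulfide.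

Which bonds have to change between the two sides? H2-C1 forms, while H2-C2 and C7-S5 break. C2-C7 rises to a double bond in the alkene `C=C`, and the sulfur stays behind in the sulfide `CSc1cccc([N+](=O)[O-])c1`.

Where do the structures behind the energies come from? The saddle point and the minima on both sides were optimised at B3LYP-D3(BJ)/def2-SVP. Every other level in this account is a single point on those geometries.

How high is the barrier at the level of the geometries, and what is the reaction energy there? The setting, unless another is named: electronic energy, B3LYP-D3(BJ)/def2-SVP, the gas phase, with a barrier measured from the reactant at its lowest located minimum. The calculation gives the step a barrier of 12.6 kcal/mol in electronic energy above the reactant at its lowest located minimum at B3LYP-D3(BJ)/def2-SVP in the gas phase. Beside it stands a reaction energy of -30.5 kcal/mol in electronic energy between the separate, relaxed molecules of the two sides at B3LYP-D3(BJ)/def2-SVP in the gas phase.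

What comes out with another basis set? The saddle point now has a barrier of 13.7 kcal/mol in electronic energy above the reactant at its lowest located minimum at B3LYP-D3(BJ)/6-31G(d)//B3LYP-D3(BJ)/def2-SVP in the gas phase. Its companion is a reaction energy of -31.3 kcal/mol in electronic energy between the separate, relaxed molecules of the two sides at B3LYP-D3(BJ)/6-31G(d)//B3LYP-D3(BJ)/def2-SVP in the gas phase.

And with one basis set further? This step then has a barrier of 16.0 kcal/mol in electronic energy above the reactant at its lowest located minimum at B3LYP-D3(BJ)/def2-TZVP//B3LYP-D3(BJ)/def2-SVP in the gas phase. The two sides stand at a reaction energy of -28.0 kcal/mol in electronic energy between the separate, relaxed molecules of the two sides at B3LYP-D3(BJ)/def2-TZVP//B3LYP-D3(BJ)/def2-SVP in the gas phase. Set against B3LYP-D3(BJ)/def2-SVP, B3LYP-D3(BJ)/def2-TZVP//B3LYP-D3(BJ)/def2-SVP raises the barrier, counted from the reactant at its lowest located minimum, by 3.4 kcal/mol; both barriers are in electronic energy in the gas phase.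

Two further functionals remain, each with its own basis set. What does the same saddle point give with them?

The first of them assigns the step a barrier of 20.9 kcal/mol in electronic energy above the reactant at its lowest located minimum at ωB97M-V/def2-TZVP//B3LYP-D3(BJ)/def2-SVP in the gas phase. For the two sides there is a reaction energy of -27.4 kcal/mol in electronic energy between the separate, relaxed molecules of the two sides at ωB97M-V/def2-TZVP//B3LYP-D3(BJ)/def2-SVP in the gas phase. Set against B3LYP-D3(BJ)/def2-SVP, ωB97M-V/def2-TZVP//B3LYP-D3(BJ)/def2-SVP raises the barrier, counted from the reactant at its lowest located minimum, by 8.3 kcal/mol; both barriers are in electronic energy in the gas phase.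

The second assigns the step a barrier of 17.6 kcal/mol in electronic energy above the reactant at its lowest located minimum at ωB97X-D/6-311+G(d,p)//B3LYP-D3(BJ)/def2-SVP in the gas phase. For the two sides there is a reaction energy of -31.8 kcal/mol in electronic energy between the separate, relaxed molecules of the two sides at ωB97X-D/6-311+G(d,p)//B3LYP-D3(BJ)/def2-SVP in the gas phase. Set against B3LYP-D3(BJ)/def2-SVP, ωB97X-D/6-311+G(d,p)//B3LYP-D3(BJ)/def2-SVP raises the barrier, counted from the reactant at its lowest located minimum, by 5.0 kcal/mol; both barriers are in electronic energy in the gas phase.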